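The step `CC/[C:9](=[N:1]\C)[O:7][C:4](C)=O>>CC[C:9]([N:1](C)[C:4](C)=O)=[O:7]` has to make the bond N1-C4 and to break the bond O7-C4. As drawn, from left to right, this step is a Mumm rearrangement. The reactant is an open-chain isoimide. Its central carbon C9 carries an ethyl group, a double bond to N1 and a single bond to O7. N1 carries a methyl group, and as drawn that methyl group stands cis to the ethyl group across the C9-N1 double bond. O7 links C9 to C4, the carbonyl carbon of an acetyl group: besides O7, C4 bears a methyl group and a doubly bonded oxygen atom that has no label and keeps its double bond in the product. In the reactant N1 and C4 are not bonded to each other; they stand at the two ends of the chain N1, C9, O7, C4. Neither side of the reaction contains a ring, and neither carries a formal charge. One molecule enters and one molecule leaves, with the same atoms, so the step is an isomerisation with no second partner and no lost fragment. The ethyl group and the two methyl groups stay on the atoms that bear them in the reactant. O7-C4 breaks and N1-C4 forms, which transfers the acetyl group from oxygen to nitrogen. C9-O7 rises to a double bond, and C9-N1 drops to a single bond. The product is an open-chain imide: N1 now bears the methyl group, C9 and C4, and O7 is the carbonyl oxygen of the propanoyl group at C9. Gas phase, electronic energies, barriers from the reactant at its lowest located minimum; the geometries come from B3LYP-D3(BJ)/def2-SVP. Between B3LYP/def2-SVP and B3LYP-D3(BJ)/def2-SVP this step's barrier moves by -0.2 kcal/mol: from 18.0 kcal/mol to 17.8 kcal/mol. Of its class 52 steps are computed alike: for them that move has a median of -0.9 kcal/mol, and eight of ten lie between -1.8 kcal/mol and +0.3 kcal/mol: this step lies inside that span. The barrier at B3LYP/def2-SVP with the class's median added came within 1.2 kcal/mol of the barrier at B3LYP-D3(BJ)/def2-SVP in eight of ten or more of these steps: allow for as much on a next step of the class. On this step itself 18.0 kcal/mol with the median added gives 17.1 kcal/mol, 0.7 kcal/mol from the 17.8 kcal/mol at B3LYP-D3(BJ)/def2-SVP: within that allowance; taken as it is, the barrier at B3LYP/def2-SVP misses that at B3LYP-D3(BJ)/def2-SVP by 0.2 kcal/mol; this step is itself among the 52 steps counted.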